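You asked which hydrogen moves in this complex, and the whole answer starts from the drawing: `[RhH2+:3]<-1<-2(<-[P:4](C)(C)CCC[P:7]2(C)C)(<-[CH2:5]=[CH:1]1CSc1sc(c2CCCC(c21)=[O:6])C(OCC)=O)<-[OH:8]C>>[RhH+:3]<-1(<-[P:7](CCC[P:4]1(C)C)(C)C)([C@@H:1](CSc1c2c(c(C(=O)OCC)s1)CCCC2=[O:6])[CH3:5])<-[OH:8]C`. Energies and geometries are those of OrbMol v2 (a neural network potential). Begin at the far end, with the ethyl ester on the five-membered ring that holds a sulfur atom. That ring shares an edge with a six-membered ring whose carbonyl oxygen is O6. A second sulfur atom on the five-membered ring leads through a methylene group to C1. C1 carries a double bond to C5, the terminal carbon, and this pair faces Rh3, which also carries H3. Arrows in the drawing mark atoms through which ligands lend electrons to the metal, and arrows from neighbouring carbons stand for one side-on hold. At the start Rh3 bears bis(dimethylphosphino)propane and methanol. The whole bears one positive charge, with no counterion. That is what sits on the metal; now for the atoms that move. The step is a hydride shift from a cationic rhodium dihydride to the end carbon of a bound alkene. C5-H3 forms while Rh3-H3 and Rh3-C5 turn into an agostic contact.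

The drawing leaves several things open. Is the alkene in place before H3 travels? At the start the alkene is already lined up with the bond from Rh3 to H3. Follow H3 first. At the top Rh3-H3 measures 1.63 Å; it is 1.58 Å at the outset and 1.86 Å at the finish. C5-H3 is 1.18 Å at the finish. How far apart are C5 and H3 at the saddle? The saddle-point length of C5-H3 is left out, as the method fixes it less well. Where does the metal stand with respect to that new bond? At the end H3 and C5 are held by Rh3 in an agostic contact that is not drawn. Now take the carbon framework. Rh3-C5 goes from 2.26 Å at the outset to 2.24 Å at the top and to 2.33 Å at the finish. Rh3-C1 is 2.16 Å at the top and 2.07 Å at the finish. C1-C5 is 1.37 Å at the outset, 1.42 Å at the top and 1.50 Å at the finish. Turn next to the two phosphorus atoms. Rh3-P7 passes from 2.37 Å through 2.32 Å at the top to 2.22 Å. Rh3-P4 reads 2.31 Å at the top, against 2.26 Å at the outset and 2.36 Å at the finish. Does H8 on the methanol keep its place near O6? The distance H8···O6 keeps the value 1.8 Å from start to end.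

Last come the energies. OrbMol v2 imitates ωB97M-V/def2-TZVPD, and a small network taught at that level on similar steps corrected the electronic energies. Zero-point energy is missing from the electronic energies, and a hydrogen moves in this step. The scale is gas-phase electronic energy, from the starting form. The step meets a barrier that comes to 4.9 kcal/mol. The barrier rests on one starting conformer. End minus start is -0.1 kcal/mol, too little to call one the lower. What about other arrangements around the metal? Forms with the ligands rearranged were not computed. This is one step of the cycle, from a complex taken as already formed.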